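Which of the two breaking bonds goes ahead at the transition state? I begin with the drawing: `C[N:4]1[C:9](=O)[CH2:8][C@:5]1(C)c1cccc(C(F)(F)F)c1>>C[N:4]=[C:9]=O.C[C:5](c1cccc(C(F)(F)F)c1)=[CH2:8]`. The step drawn here, read from left to right, is a [2+2] cycloreversion of a beta-lactam to an alkene and an isocyanate.

I read the reactant. It holds a four-membered ring. The ring runs from N4 to C9, on to C8, on to C5 and back to N4. N4 carries a methyl group. C9 carries the carbonyl oxygen. C8 is a methylene carbon. C5 carries a methyl group and a benzene ring with a trifluoromethyl group on it. Now the bookkeeping. Two bonds break: C8-C9 and C5-N4. On the product side, C8-C5 rises to a double bond in the alkene, and N4-C9 rises to a double bond in the isocyanate.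

Do the two breaking bonds stretch evenly? I take the lengths. The optimised reactant has a C8-C9 distance of 1.54 Å at the reactant end of the path and a C5-N4 distance of 1.48 Å. The saddle point has 1.65 Å for C8-C9 and 2.56 Å for C5-N4 at the transition state.

I want a measure of progress as well, and I turn to bond orders. Bond orders are Wiberg bond orders in the IAO basis and charges are IAO charges, at B3LYP-D3(BJ)/def2-SVP. The same structure has C8-C9 with a bond order of 0.72 at the transition state and C5-N4 with a bond order of 0.15. Next I set each bond against its own full change. C8-C9 stands at 23% of its change in bond order. C5-N4 stands at 84% of its change in bond order. I can commit now: C5-N4 is further along than C8-C9 at the transition state.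

What about the two bonds headed for double-bond status? The saddle point has C8-C5 with a bond order of 1.18 at the transition state and N4-C9 with a bond order of 1.47. Where does this structure stand on the path? The two breaking bonds have made 53% of their change in bond order on average. This is a central transition state.

Where does the charge go as C5-N4 opens? I compare two atoms across the path. The reactant has -0.20 e on N4 at the reactant end of the path and 0.14 e on C5. The saddle point has -0.42 e on N4 at the transition state and 0.19 e on C5.

Only now do I ask about the cost. How high is the climb? The level is ωB97M-V/def2-TZVP//B3LYP-D3(BJ)/def2-SVP in the gas phase, the energies are given in electronic energy and a barrier is counted from the minimum at the reactant end of the path, unless something else is named. The calculation gives a barrier of 51.9 kcal/mol above the minimum at the reactant end of the path, in electronic energy at ωB97M-V/def2-TZVP//B3LYP-D3(BJ)/def2-SVP in the gas phase.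

Does a continuum medium move that climb? I check one case. Going from the gas phase to the SMD (solvation model based on density) continuum model of acetonitrile at B3LYP-D3(BJ)/def2-SVP, in electronic energy, lowers the barrier, counted from the reactant at its lowest located minimum, by 1.8 kcal/mol.

Where does the step end? I close the path with a 13.0 kcal/mol reaction energy between the minima at the two ends of the path, in electronic energy at ωB97M-V/def2-TZVP//B3LYP-D3(BJ)/def2-SVP in the gas phase.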